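Notes to self on what "the barrier" means for this cycloaddition. Start with the drawn structures. The diene `[CH2:9]=[CH:2]/[CH:1]=[CH:4]/F` carries a fluorine on its terminal carbon C4, while the other terminus, C9, is a plain methylene end. In the quinone `O=C1C=CC(=O)[C:7](Br)=[CH:5]1` the reacting double bond is C7-C5. C7 bears the bromine, C5 bears a hydrogen, and each of them sits next to a carbonyl carbon. C9-C7 forms and C4-C5 forms, giving `O=C1C=CC(=O)[C@@:7]2(Br)[CH2:9][CH:2]=[CH:1][C@H:4](F)[C@@H:5]12`. In the same step C2-C1 rises to a double bond, while C9-C2, C1-C4 and C7-C5 each drop to a single bond. The reacting atoms make a ring of six at the transition state, which is exo.

The forecaster reasoned that the two carbonyl groups make the quinone double bond eager to take electron density from the diene. It thought that fluorine would neither help nor hinder the diene greatly. The forecaster expected the exo arrangement and the carbon bearing bromine to add some cost to the barrier. For the reaction energy, the forecaster argued that turning two pi bonds into two sigma bonds should release energy, but that losing conjugation in the quinone should pay part of it back.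

Convention before any energy: the level is ωB97M-V/def2-TZVP//B3LYP-D3(BJ)/def2-SVP in the gas phase and the energies are given in electronic energy, unless something else is named; a barrier is counted from the separated molecules. For the saddle point the calculation gives a barrier of 18.3 kcal/mol in electronic energy above the separated molecules at ωB97M-V/def2-TZVP//B3LYP-D3(BJ)/def2-SVP in the gas phase. On this height, the blind forecast of 21.0 kcal/mol for the barrier in electronic energy above the separated molecules at ωB97M-V/def2-TZVP//B3LYP-D3(BJ)/def2-SVP in the gas phase came out 2.7 kcal/mol too high. The blind forecast of -30.0 kcal/mol for the reaction energy in electronic energy between the separate, relaxed molecules of the two sides at ωB97M-V/def2-TZVP//B3LYP-D3(BJ)/def2-SVP in the gas phase came out 15.1 kcal/mol too high.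

Now the same saddle point in other kinds of energy. With the vibrational ground level included, going from electronic energy to electronic energy with zero-point energy at B3LYP-D3(BJ)/def2-SVP in the gas phase raises the barrier, counted from the separated molecules, by 1.4 kcal/mol. Next, going from electronic energy to enthalpy at B3LYP-D3(BJ)/def2-SVP in the gas phase moves the barrier, counted from the separated molecules, by 0.7 kcal/mol, which counts as about the same. The free energy of activation is the free-energy difference between the transition state and the reactants, thermal and entropic terms included. Here I get a barrier of 33.5 kcal/mol in free energy (harmonic, 1 atm) above the separated molecules at ωB97M-V/def2-TZVP//B3LYP-D3(BJ)/def2-SVP in the gas phase. Treating the low modes differently yields a barrier of 34.0 kcal/mol in free energy (low modes after Grimme, 1 atm) above the separated molecules at ωB97M-V/def2-TZVP//B3LYP-D3(BJ)/def2-SVP in the gas phase. Changing the standard state leaves a barrier of 31.6 kcal/mol in free energy (harmonic, 1 M) above the separated molecules at ωB97M-V/def2-TZVP//B3LYP-D3(BJ)/def2-SVP in the gas phase.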